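Bonds first: which must be made and which broken, atom by atom, in `CC(=O)[N-:1][N+:6](C)=[CH2:4].C/[CH:5]=[CH:7]/[N+](=O)[O-]>>CC(=O)[N:1]1[N:6](C)[CH2:4][C@@H:7]([N+](=O)[O-])[C@@H:5]1C`? The step drawn here, read from left to right, is a 1,3-dipolar cycloaddition of an azomethine imine to an alkene.

Start on the left side. The azomethine imine is `[CH2:4]=[N+:6](C)[N-:1]C(C)=O`. Its N1 carries the negative formal charge and an acetyl group. Its N6, bonded to N1, carries the positive formal charge and a methyl group, and a double bond joins N6 to C4, a methylene end. What does the alkene bring? In `C/[CH:5]=[CH:7]/[N+](=O)[O-]` you see a trans double bond joining C5, which bears a methyl group, to C7, which bears the nitro group.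

Which bonds are new? C4-C7 forms, joining the methylene end to the carbon with the nitro group. N1-C5 forms, joining the nitrogen with the acetyl group to the carbon with the methyl group. And what is gone? C4-N6 drops to a single bond, and C7-C5 drops to a single bond. Now read the right side, `CC(=O)[N:1]1[C@@H:5](C)[C@H:7]([N+](=O)[O-])[CH2:4][N:6]1C`: you have a five-membered ring running N1, N6, C4, C7, C5. N1 and N6 carry no formal charge there, and C5 and C7 are each drawn with a defined configuration.

Only the level of the energy changes: the geometries are those of B3LYP-D3(BJ)/def2-SVP; all energies are electronic energies in the gas phase; a reaction energy is the difference between the separate, relaxed molecules of the two sides. From B3LYP-D3(BJ)/def2-SVP to ωB97M-V/def2-TZVP this step's reaction energy goes from -46.8 kcal/mol to -48.9 kcal/mol; the shift is -2.1 kcal/mol. Within the class, over 238 counted steps, the shift has its median at -1.9 kcal/mol; -2.9 kcal/mol to -0.7 kcal/mol holds eight of ten; among those counted, this step lies inside that span. For a further step of this class, its reaction energy at B3LYP-D3(BJ)/def2-SVP less 1.9 kcal/mol stands for the one at ωB97M-V/def2-TZVP, with a margin of 1.2 kcal/mol (how far the span above reaches from its median); what the margin covers is the shift's spread among the counted steps, not the error of either level. This step by the rule: -46.8 kcal/mol less 1.9 kcal/mol comes to -48.7 kcal/mol; the value computed at ωB97M-V/def2-TZVP is -48.9 kcal/mol; 0.2 kcal/mol apart, inside the margin.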